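The forecaster could see the structures, the bonds that change, the level, the medium and what was asked. It could see no number of the calculation. I start from the same place. Here is the step as drawn: `Fc1c(F)c(F)c([N:9]=[N+:4]=[N-:6])c(F)c1F.c1cc([C:3]#[CH:8])co1>>Fc1c(F)c(F)c(-[n:9]2[n:4][n:6][cH:8][c:3]2-c2ccoc2)c(F)c1F`. As drawn, from left to right, this step is a 1,3-dipolar cycloaddition of an azide to an alkyne. Partner A is `[N-:6]=[N+:4]=[N:9]c1c(F)c(F)c(F)c(F)c1F`, which bears N4, N6 and N9, and partner B is `[CH:8]#[C:3]c1ccoc1`, which bears C3 and C8.

I read the drawing. N9, N4 and N6 make up the azide chain. N9 carries the fluorinated ring, and N6 stands at the free end. C3 carries the furan ring, and C8 carries a hydrogen. Two bonds form: N9-C3 and N6-C8. The product holds a five-membered ring of three nitrogens and two carbons.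

Now the forecaster's line, one step at a time. The forecaster reasoned that the azide and the alkyne would have to distort before the new bonds could form. It expected the fluorinated ring to lower the accepting orbital of the azide. It expected the furan ring to act as a mild donor into the alkyne. That pairing should give a somewhat better orbital match and trim the barrier a little. The forecaster argued that two rings on adjacent atoms would raise the barrier again. The forecaster inferred a barrier figure from these effects.

Then the shape of the saddle point. The forecaster mistook N6 for the more nucleophilic end, which in an azide is the substituted nitrogen, here N9. It thought that C8 was the more accessible carbon of the alkyne. N6-C8 should then be the more developed bond. N9-C3 should lag because it links two substituted atoms. The forecaster assumed both distances to be well beyond final bond lengths. It concluded that the transition state would be central.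

I turn to the calculation. How high is the climb? Unless something else is named, an energy here is an electronic energy at ωB97M-V/def2-TZVP on geometries from B3LYP-D3(BJ)/def2-SVP in the gas phase and a barrier is counted from the separated molecules. On the geometries optimised at B3LYP-D3(BJ)/def2-SVP, the saddle point's and those of the minima on both sides, the barrier in electronic energy above the separated molecules in the gas phase comes to 10.6 kcal/mol at B3LYP-D3(BJ)/def2-SVP, 20.3 kcal/mol at M06-2X/def2-TZVP, 10.9 kcal/mol at PBE0-D3(BJ)/def2-SVP, 16.1 kcal/mol at ωB97X-D/6-311+G(d,p) and 17.0 kcal/mol at ωB97M-V/def2-TZVP. The blind forecast of 25.5 kcal/mol for the barrier in electronic energy above the separated molecules at ωB97M-V/def2-TZVP//B3LYP-D3(BJ)/def2-SVP in the gas phase came out 8.5 kcal/mol too high.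

What stands at the other end of the step? The calculation arrives at a reaction energy of -71.1 kcal/mol at ωB97M-V/def2-TZVP//B3LYP-D3(BJ)/def2-SVP in the gas phase, in electronic energy, between the separate, relaxed molecules of the two sides.

Does a continuum around the molecules move the climb? The barrier, counted from the separated molecules, moves by 0.1 kcal/mol on the way from the gas phase into the SMD (solvation model based on density) continuum model of toluene, at B3LYP-D3(BJ)/def2-SVP, in electronic energy: the two values count as about the same. The barrier, counted from the separated molecules, rises by 1.8 kcal/mol on the way from the gas phase into a conductor-like polarizable continuum model of acetonitrile, at B3LYP-D3(BJ)/def2-SVP, in electronic energy.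

Where does the energy of the climb go? I split the saddle point into its two partners. Partner A needs 19.9 kcal/mol of electronic energy to distort partner A into its transition-state shape at B3LYP-D3(BJ)/def2-SVP in the gas phase. Partner B needs 7.5 kcal/mol of electronic energy to distort partner B into its transition-state shape at B3LYP-D3(BJ)/def2-SVP in the gas phase. Against these stands an electronic interaction energy of -16.7 kcal/mol between the two distorted partners at the transition state at B3LYP-D3(BJ)/def2-SVP in the gas phase.

Now the electrons. By bond order is meant the Wiberg bond order in the IAO basis, by charge the IAO charge, at B3LYP-D3(BJ)/def2-SVP. I look at the separate molecules and compare both pairings of their frontier orbitals. The gap from the HOMO of partner A to the LUMO of partner B at B3LYP-D3(BJ)/def2-SVP, 6.4 eV, is larger than the gap from the HOMO of partner B to the LUMO of partner A at B3LYP-D3(BJ)/def2-SVP, 4.6 eV. I then look at the charge on each partner at the saddle point. Partner B has given up 0.08 e of charge at the transition state, and partner A has taken up 0.08 e of charge at the transition state.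

On to the geometry. I take the bond at the free end of the azide. The optimised structure has an N6-C8 distance of 2.05 Å at the transition state. The forecast of 2.15 Å for N6-C8 came out 0.10 Å too long, which counts as a hit.

I take the bond between the two ring-bearing atoms. Here the optimised structure has an N9-C3 distance of 2.33 Å. The forecast of 2.35 Å for N9-C3 came out 0.02 Å too long, which counts as a hit.

For scale I want the finished ring. The path ends with an N6-C8 distance of 1.36 Å at the product end of the path and an N9-C3 distance of 1.37 Å.

Distances are one measure, and bond orders are another. The saddle point has N6-C8 with a bond order of 0.36 at the transition state and N9-C3 with a bond order of 0.20. It also has N4-N6 with a bond order of 2.11 and C3-C8 with a bond order of 2.47.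

How far have the new bonds come? N6-C8 has made 27% of its change in bond order. N9-C3 has made 17% of its change in bond order. The two forming bonds have made 22% of their change in bond order on average. The saddle point also carries a synchronicity of 0.77 at the transition state. Along the path the bonds change in one stage, and along the path N6-C8 changes before N9-C3.

One question stays open: where on the path does the saddle point lie? The blind forecast that the transition state would be central does not hold: the saddle point is early.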